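I was given this step, `C[C:9]#[N+][CH-:4][C:1](C(=O)C(F)(F)F)=[C:7](C)[CH3:5]>>C/[CH:9]=N/[CH:4]=[C:1](/C(=O)C(F)(F)F)[C:7](C)=[CH2:5]`: can you walk me along its path from left to right?

Gladly, and we start with what the drawing itself tells us. On the left, C9 carries a methyl group and a triple bond to nitrogen, and that nitrogen bears a formal positive charge. The nitrogen's other neighbour is C4, a carbon with one hydrogen and a formal negative charge. C4 is joined to C1, and C1 carries a ketone carbonyl with a trifluoromethyl group on it. C1 is double-bonded to C7, and C7 bears two methyl groups. One of these is the methyl group of C5, and its hydrogen H5 is the atom that moves.

Now compare the right-hand side. The former H5 sits on C9, so H5-C9 forms and H5-C5 breaks. C5-C7 rises to a double bond, C7-C1 drops to a single bond and C1-C4 rises to a double bond. The triple bond at C9 has become a carbon-nitrogen double bond, and neither formal charge remains. The ketone carbonyl stays on C1, and C4 keeps its hydrogen. Counting along the chain from C5, the atoms run C5, C7, C1, C4, nitrogen, C9, so H5 travels between the two ends of a chain of six atoms.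

As drawn, from left to right, this step is a [1,6] shift of hydrogen from a methyl group, cis to the dipole on the far carbon of the vinyl group, to the nitrile carbon of a C-vinyl nitrile ylide, giving a 2-azatriene.

The path needs numbers, so two conventions come in here. Unless something else is named, barriers are counted from the minimum at the reactant end of the path and given in electronic energy, in the gas phase, at B3LYP-D3(BJ)/def2-SVP. Also, bond orders are Wiberg bond orders in the IAO basis and charges are IAO charges. The path runs in one stage.

Take H5 and its two carbons, C5 and C9, at a point on the climb: 27% into the stretch of the path in which the bonds change, the electronic energy at B3LYP-D3(BJ)/def2-SVP in the gas phase stands at 4.8 kcal/mol above the minimum at the reactant end of the path; H5-C9 is 1.88 Å long (bond order 0.10), H5-C5 is 1.13 Å long (0.83).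

Where does the transition state lie? 58% of the stretch of the path in which the bonds change lies before the transition state. As for its character, early or late is judged here by the bond orders: on average the two forming and breaking bonds have come 38% of their way at the transition state (early under 40%, late over 60%), which makes it early; the place on the way, in per cent of the stretch, is a second measure.

How high does it stand? The step has a 7.6 kcal/mol barrier above the minimum at the reactant end of the path, in electronic energy at B3LYP-D3(BJ)/def2-SVP in the gas phase. Beside it stands a 10.8 kcal/mol barrier above the minimum at the reactant end of the path, in electronic energy at ωB97M-V/def2-TZVP//B3LYP-D3(BJ)/def2-SVP in the gas phase.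

Now look again at H5, C5 and C9: 58% into the stretch of the path in which the bonds change, the electronic energy at B3LYP-D3(BJ)/def2-SVP in the gas phase stands at 7.6 kcal/mol above the minimum at the reactant end of the path; H5-C9 is 1.48 Å long (bond order 0.35), H5-C5 is 1.28 Å long (0.57).

The point at 58% of that stretch is not the path's end: its energy stands 30.4 kcal/mol above the minimum at the product end of the path. The whole step comes out with a reaction energy of -22.8 kcal/mol between the minima at the two ends of the path, in electronic energy at B3LYP-D3(BJ)/def2-SVP in the gas phase.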